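`[RhH2+:4]<-1<-2(<-[CH2:5]=[CH:8]2CN(CC=C)c2nc(nc([n:6]2)Nc2c(cccc2C)C)C)(<-[P:7](C)(C)CC[P:1]1(C)C)<-[OH:3]C`

The organic partner is a triazine, and it sits on Rh4 through the alkene C5-C8 at the end of an allyl arm. That arm hangs from an amine nitrogen on the ring, and a second allyl arm on the same nitrogen stays free. The ring also carries a methyl group and a nitrogen-hydrogen link to a phenyl ring with a methyl group on each carbon beside the link. The whole step looks like this: `[RhH2+:4]<-1<-2(<-[CH2:5]=[CH:8]2CN(CC=C)c2nc(nc([n:6]2)Nc2c(cccc2C)C)C)(<-[P:7](C)(C)CC[P:1]1(C)C)<-[OH:3]C>>[RhH+:4]<-1([C@H:8]([CH3:5])CN(CC=C)c2nc(C)nc(Nc3c(C)cccc3C)[n:6]2)(<-[P:7](C)(CC[P:1]1(C)C)C)<-[OH:3]C` An arrow shows a ligand atom that lends electrons to the metal, and neighbouring carbons with arrows are held side-on as one unit. The origin of energies and geometries is OrbMol v2, which is a neural network potential. At the start Rh4 bears bis(dimethylphosphino)ethane and methanol. H3 sits on the oxygen, H4 sits on Rh4 beside a second hydrogen, and N6 is a ring nitrogen of the triazine. As drawn, the step is an insertion of an alkene into one rhodium-hydrogen bond of a cationic dihydride. The system is a singly charged cation, computed without a counterion. The alkene starts lined up with the bond from Rh4 to H4, so no turn is in the barrier.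

The forecaster, given the drawing, the type of step and a note on the start, and no number, saw a cationic rhodium centre held by a strongly donating chelate and a weakly held alcohol, and it reasoned that the aligned alkene needed little reorganisation. It took the charge to make the alkene electrophilic and the hydride labile, and it pictured a compact cyclic saddle with a low barrier. It noted that H4 going to the terminal C5 left rhodium on the internal C8, a secondary alkyl whose triazine branch sat beside the methyl groups on phosphorus, which it thought raised the barrier slightly and trimmed the driving force, though those methyl groups were small. It judged that the lost alkene donation was paid back by a new rhodium-carbon bond and a new carbon-hydrogen bond, with an agostic contact or the ring nitrogen N6 tending the open site, and it settled on a moderately downhill step. It placed the saddle early to central, with Rh4-H4 stretching only modestly as the hydrogen kept much of its hold on the metal.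

Now the calculation. Just this one step of the cycle was calculated. One arrangement of the ligands was computed. OrbMol v2 was fitted to ωB97M-V/def2-TZVPD; a small network taught at that level on similar steps corrected its electronic energies. Zero-point energy is missing from the electronic energies, while a hydrogen moves in this step. Values are gas-phase electronic energy, measured from the first minimum. The path passes through a saddle point 2.2 kcal/mol above the start. A single initial conformer lies behind the barrier. On the barrier the forecaster said 7.0 kcal/mol, which is 4.8 kcal/mol too high. The step ends 3.7 kcal/mol below its start. For the end minus the start the forecast stood at -8.0 kcal/mol, 4.3 kcal/mol too low. The profile also gives 5.9 kcal/mol for the reverse step. One barrier of the step, forward or back, is near the error of the method.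

Next, the geometry. C5-H4 forms while Rh4-H4 and Rh4-C5 turn into an agostic contact. The drawing omits it, but at the end H4 and C5 are still held by Rh4, an agostic contact. C5-H4 is 1.19 Å in the product form. The saddle-point length of C5-H4 is left out, as the method fixes it less well. In the reactant form Rh4-H4 is 1.57 Å, at the transition state 1.61 Å, in the product form 1.82 Å. On Rh4-H4 in the transition structure the forecaster offered 1.66 Å, which is 0.05 Å too long. Rh4-C5 reads 2.24 Å in the transition state, against 2.27 Å in the reactant form and 2.30 Å in the product form. C8-C5 is 1.37 Å in the reactant form, 1.42 Å at the saddle point and 1.49 Å in the product form. Rh4-C8 is 2.18 Å at the saddle and 2.08 Å in the product form. Rh4-P1 goes from 2.38 Å in the reactant form to 2.35 Å in the transition state and to 2.25 Å in the product form. Rh4-P7 is 2.25 Å in the reactant form, 2.29 Å in the transition state and 2.35 Å in the product form. In the reactant form the distance H3···N6 is 1.9 Å, at the saddle point 1.8 Å, in the product form 1.8 Å.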